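Note for later, reacting atoms and what sits on them, straight from the drawing: `[CH3:8][OH:9].C[C:6](C)=[N:4]c1ccc(Br)cc1>>[CH2:8]=[O:9].C[CH:6](C)[NH:4]c1ccc(Br)cc1`. The step drawn here, read from left to right, is an uncatalysed transfer of two hydrogens from an alcohol to an imine.

Start with the alcohol, which is methanol. It has one carbon, C8, and one oxygen, O9. C8 carries three hydrogens, among them H8, and O9 carries H9. The two hydrogens that get transferred therefore sit on neighbouring atoms, joined through C8-O9. The two other hydrogens on C8 stay where they are.

Now the imine. Its carbon, C6, is flanked by two methyl groups and carries no hydrogen as drawn. Its nitrogen, N4, carries an aryl ring and no hydrogen either. The aryl ring is a six-membered carbon ring with a bromine para to the nitrogen, and none of its bonds changes between the two sides of the equation.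

Two bonds form, two break, and two change order. H8-C8 breaks and H8-C6 forms, so H8 passes from the methanol carbon to the imine carbon. O9-H9 breaks and H9-N4 forms, so H9 passes from oxygen to the imine nitrogen. Hydrogen from carbon lands on carbon, and hydrogen from oxygen lands on nitrogen. C8-O9 rises to a double bond. C6-N4 drops to a single bond.

On the right stand formaldehyde, with O9 bearing no hydrogen, and a secondary amine, where C6 bears the former H8 beside its two methyl groups and N4 bears the former H9 beside the aryl ring.

Counted from the separated molecules: electronic energies, gas phase, geometries from B3LYP-D3(BJ)/def2-SVP throughout. The barrier of this step: 31.1 kcal/mol at M06-2X/def2-TZVP; 30.7 kcal/mol at ωB97M-V/def2-TZVP; the move, -0.4 kcal/mol. Eight of ten of the 31 steps of its class computed alike show a move between -0.7 kcal/mol and +0.4 kcal/mol, with a median of -0.2 kcal/mol: this step lies inside that span. A small median move, -0.2 kcal/mol: on a next step of this class computed alike allow for 0.6 kcal/mol around the barrier at M06-2X/def2-TZVP with the median added: so near the sum came to the barrier at ωB97M-V/def2-TZVP in eight of ten or more of these steps. For this step too the sum came within the allowance: 30.9 kcal/mol, 0.2 kcal/mol from its barrier at ωB97M-V/def2-TZVP.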